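You asked: when the group on the unreacting double bond of the quinone ring changes, what happens to the barrier of this cycloaddition, and what else changes from member to member?

Start with the drawing, taking the bromo member as the model: `F[C:3]([CH:2]=[CH2:9])=[CH2:1].O=C1C=C(Br)C(=O)[CH:8]=[CH:6]1>>O=C1C=C(Br)C(=O)[C@@H:8]2[CH2:9][CH:2]=[C:3](F)[CH2:1][C@H:6]12`. The diene is `[CH2:9]=[CH:2][C:3](=[CH2:1])F`, and it is the same in all four members. Its fluorine sits on C3, one of the two inner carbons, and the other inner carbon, C2, carries one hydrogen. The outer carbons, C1 and C9, are methylene ends and bear no other group.

The partner in the bromo member is `O=C1[CH:6]=[CH:8]C(=O)C(Br)=C1`, a ring of six atoms with two carbonyl groups and two carbon-carbon double bonds. The double bond that reacts is C8-C6. Each of its carbons bears one hydrogen and is joined to a carbonyl carbon. The varied group stands on the other double bond of the ring, and one carbonyl carbon lies between the substituted carbon and C8.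

The other members have a different group at that same place: `CSC1=CC(=O)C=CC1=O` has the methylthio group, `O=C1C=CC(=O)C(F)=C1` has fluorine and `O=C1C=CC(=O)C(Cl)=C1` has chlorine. As drawn, the members fall into two groups. In the bromo, fluoro and chloro members a halogen atom is bonded to the ring, and in the methylthio member a sulfur atom is bonded to the ring and carries a methyl group.

The bond changes are common to all four. C9-C8 forms and C1-C6 forms, and the reacting atoms make a ring of six atoms at the transition state. C8-C6 drops to a single bond, as do C9-C2 and C3-C1, and C2-C3 rises to a double bond. In the product the diene's fluorine stands on that new double bond.

The forecaster reasoned that the four groups would differ only by their electronic effect through the carbonyl framework. The forecaster judged that the barrier would depend chiefly on how strongly the quinone would pull electron density out of the reacting double bond. A halogen should draw electron density through the bonds and should lower the accepting orbital of the whole ring. The forecaster thought that fluorine would push lone-pair density back into the ring double bond and would partly cancel its own pull. Chlorine and bromine should donate least in this way, and their net withdrawal should be strongest. The forecaster expected only a slight gap between those two. It reasoned that the larger and more polarizable bromine would stabilize the developing charge separation a bit better. The methylthio group should give a lone pair to the quinone double bond, and that should raise the accepting orbital and blunt the reacting bond. The forecaster expected that the barriers would rise from the bromo member through the chloro and fluoro members to the methylthio member.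

Now to the calculation. For the heights, what follows is electronic energy at ωB97M-V/def2-TZVP on geometries from B3LYP-D3(BJ)/def2-SVP in the gas phase, with each barrier counted from the separated molecules, wherever nothing else is named. The blind forecast that the barriers would rise in the order the bromo member, the chloro member, the fluoro member and the methylthio member stays open: the calculation does not settle it: in rising order of the barrier in electronic energy above the separated molecules at ωB97M-V/def2-TZVP//B3LYP-D3(BJ)/def2-SVP in the gas phase: the bromo member, 14.2 kcal/mol, and the methylthio member, 14.2 kcal/mol, and the chloro member, 14.3 kcal/mol, and the fluoro member, 14.5 kcal/mol, about the same. What separates the four is a range of 0.3 kcal/mol between the lowest and the highest value of the barrier in electronic energy above the separated molecules at ωB97M-V/def2-TZVP//B3LYP-D3(BJ)/def2-SVP in the gas phase in the series.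

Which quantity should we set beside those barriers? Start with the reaction energy. In rising order of the reaction energy in electronic energy between the separate, relaxed molecules of the two sides at ωB97M-V/def2-TZVP//B3LYP-D3(BJ)/def2-SVP in the gas phase: the bromo member, -45.1 kcal/mol, and the fluoro member, -45.1 kcal/mol, and the chloro member, -45.0 kcal/mol, and the methylthio member, -44.7 kcal/mol, about the same.

Next comes the saddle point itself, with the lengths of the two forming bonds, two members at a time. C9-C8 at the transition state of the bromo member, 2.27 Å, is longer than C1-C6, 2.20 Å, and C1-C6 at the transition state of the methylthio member, 2.19 Å, is shorter than C9-C8, 2.28 Å. C9-C8 at the transition state of the fluoro member, 2.30 Å, is longer than C1-C6, 2.19 Å, and C1-C6 at the transition state of the chloro member, 2.20 Å, is shorter than C9-C8, 2.28 Å.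

Lengths are one measure and bond order is another, and here the bond orders are of Wiberg's kind, in the IAO basis, at B3LYP-D3(BJ)/def2-SVP. How far have the forming bonds come by that measure? On average the two forming bonds stand at 35% of their change in bond order at the transition state of the bromo member, and on average the two forming bonds stand at 35% of their change in bond order at the transition state of the methylthio member. On average the two forming bonds stand at 34% of their change in bond order at the transition state of the fluoro member, and on average the two forming bonds stand at 35% of their change in bond order at the transition state of the chloro member.

And how evenly do the two forming bonds change? The calculation assigns a synchronicity of 0.93 at the transition state of the bromo member and a synchronicity of 0.90 at the transition state of the methylthio member. Beside these stand a synchronicity of 0.89 at the transition state of the fluoro member and a synchronicity of 0.92 at the transition state of the chloro member.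

As for the place of the saddle point on the path, the transition state is early in all four members.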